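Which bonds change in the step drawn below, and how high is its barrier? The groups on the reacting atoms can be read off the drawn reaction, `C[N+:6]([B-:7](F)(F)[CH2:9][C:8](c1ccc(Cl)cc1)=[CH2:2])=[CH2:4]>>C[N:6]([B:7](F)F)[CH2:4][CH2:2][C:8](c1ccc(Cl)cc1)=[CH2:9]`. As drawn, from left to right, this step is a transfer of the allyl group from boron to the imine carbon within the adduct of an allylborane with an imine, over a ring of six, giving an aminoborane.

In the reactant, N6 carries a methyl group and a formal positive charge, and a double bond joins it to C4, a methylene end. B7, bonded to N6, carries two fluorines and a formal negative charge. The third carbon-free neighbour of a chain is absent on boron: its remaining group is the methylene carbon C9, which is joined to C8. C8 bears a para-chlorophenyl group and a double bond to C2, the other methylene end of the molecule. The aryl ring therefore stands on the middle carbon of the allyl unit, and C2 and C4 carry hydrogens alone beyond their bonds to the rest of the molecule.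

The bond C2-C4 forms and joins the two methylene ends. C9-B7 breaks, and the allyl unit leaves boron. In the same step, C2-C8 drops to a single bond, C8-C9 rises to a double bond, and N6-C4 drops to a single bond. New in the product is the two-carbon link C4-C2 between nitrogen and C8, with C9 as a methylene end on C8. The formal charges are gone: N6 bears the methyl group, C4 and a difluoroboryl group, and B7 has N6 and its two fluorines as neighbours.

On geometries from B3LYP-D3(BJ)/def2-SVP throughout: electronic energies in the gas phase, with barriers from the reactant at its lowest located minimum. The transition state computed for this step is a boat. 12.5 kcal/mol at B3LYP/def2-SVP, 11.6 kcal/mol at B3LYP-D3(BJ)/def2-SVP: this step's barrier moves by -0.9 kcal/mol between the two. Over 192 steps of the class, computed alike, that change has a median of -1.5 kcal/mol; its middle eight tenths run from -2.7 kcal/mol to -0.6 kcal/mol: this step lies inside that span. The barrier at B3LYP-D3(BJ)/def2-SVP of a next step computed alike is estimated by its barrier at B3LYP/def2-SVP with the class's median added, give or take 1.2 kcal/mol: it held in eight of ten or more of these steps. Taken as it is, this step's barrier at B3LYP/def2-SVP misses the one at B3LYP-D3(BJ)/def2-SVP by 0.9 kcal/mol; the median puts the sum at 11.0 kcal/mol, a distance of 0.6 kcal/mol: within the allowance. This step is itself among the 192 steps counted.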